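Question: what happens to the barrier of each of the two reactions drawn below when it is told in five kinds of energy, from the electronic energy to the free energy, and what do the two show side by side?

The first reaction is `[O:6]=[N+:8]=[CH-:7].[NH:12]=[CH2:2]>>[O:6]1[NH:12][CH2:2][CH:7]=[N:8]1`, and the second reaction is `OC[CH:9](O)[N+:1]#[C-:10]>>OC[CH:9](O)[C:10]#[N:1]`.

Start with what goes into the first reaction. Two molecules go in. One is `[O:6]=[N+:8]=[CH-:7]`, a chain of three heavy atoms. Its middle atom N8 carries a formal positive charge and is drawn with a double bond to O6 on one side and to C7 on the other. C7 bears one hydrogen and the formal negative charge. The other molecule is `[NH:12]=[CH2:2]`, an imine: a methylene carbon C2 joined by a double bond to N12, which bears one hydrogen. The two ends of the chain, C7 and O6, meet the two atoms of the imine double bond. C2-C7 forms, and N12-O6 forms. Two bonds form, and no bond breaks as drawn. C2-N12 drops to a single bond, and O6-N8 drops to a single bond. C7 and N8 are drawn with a double bond between them on both sides of the arrow. At the saddle point the reacting atoms form a ring of five atoms. The product `[O:6]1[NH:12][CH2:2][CH:7]=[N:8]1` is one molecule, a ring of five members with one oxygen, two nitrogens and two carbons. Going round it, one passes O6, N12, C2, C7 and N8 and returns to O6. Both formal charges are gone, and each hydrogen sits on the atom that bore it at the start. How high is the barrier on the way to this ring, in each kind of energy?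

The level is ωB97M-V/def2-TZVP on geometries from B3LYP-D3(BJ)/def2-SVP in the gas phase throughout; the first reaction's barriers are counted from the separated molecules, the second's from the minimum at the reactant end of the path. Temperature 298.15 K; zero-point and thermal terms from the frequencies at B3LYP-D3(BJ)/def2-SVP. The first reaction's barrier in kcal/mol: electronic energy 21.4; with zero-point energy 23.7; enthalpy 22.1; free energy (harmonic, 1 atm) 33.8; free energy (low modes after Grimme, 1 M) 31.9.

Now the second reaction. One molecule goes in, `OC[CH:9](O)[N+:1]#[C-:10]`. Its carbon C9 bears four things: a hydrogen, a hydroxyl group, a hydroxymethyl group and an isocyano group, which is held through its nitrogen N1. N1 carries a formal positive charge and is drawn with a triple bond to the terminal carbon C10, which carries the formal negative charge. In this step the two-atom group changes the atom by which C9 holds it. C9-N1 breaks, and C9-C10 forms. One bond forms and one breaks. The triple bond between N1 and C10 is drawn on both sides of the arrow. The product `OC[CH:9](O)[C:10]#[N:1]` is a nitrile: C9 now holds a cyano group through C10, N1 is the terminal atom, and the formal charges are gone. The hydroxyl group and the hydroxymethyl group are untouched, and the product is an isomer of what went in. How high is this barrier, kind by kind?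

The barrier of the second reaction, kind by kind, in kcal/mol: 34.6 (electronic energy), 33.4 (with zero-point energy), 33.1 (enthalpy), 33.5 (free energy, harmonic, 1 atm), 33.5 (free energy, low modes after Grimme, 1 M).

What do the drawings show when they are laid next to each other? Both reactions start from a structure with a positive nitrogen next to a negative carbon, and both end without formal charges. Both make a new carbon-carbon bond at that negative carbon. Beyond that the two part in many ways. One builds a ring out of two open molecules and also makes a nitrogen-oxygen bond; the other keeps an open chain and gives up a carbon-nitrogen bond. One has no hydroxyl group, the other has two. Side by side, the first reaction starts from two molecules, the second reaction from one; in neither is a hydrogen among the atoms whose bonds form or break.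

What does the zero-point energy do to each barrier? In the calculation, adding zero-point energy moves the second reaction's barrier by -1.2 kcal/mol and the first reaction's by +2.3 kcal/mol: the second reaction's step is the lower by 3.5 kcal/mol. Which single step is the largest in each reaction? Among the steps from one kind of energy to the next, the largest single step in size is the entropy term in the first reaction, +11.7 kcal/mol, and zero-point energy in the second, -1.2 kcal/mol. What happens behind the enthalpy? Computed, going from enthalpy to free energy (harmonic, 1 atm) moves the first reaction's barrier by +11.7 kcal/mol and the second reaction's by +0.4 kcal/mol: the first reaction's step is the higher by 11.3 kcal/mol. What does the change of standard state do?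

At 298.15 K a move of the standard state from 1 atm to 1 M takes 1.9 kcal/mol (RT ln 24.46) off a free-energy barrier where two molecules become one saddle point, as in the first reaction; where one species goes in, as in the second reaction, it changes nothing.

How do the two barriers stand to each other at the two ends of the series? By the computed numbers, in electronic energy the second reaction's barrier is the higher by 13.2 kcal/mol, in free energy (low modes after Grimme, 1 M) by 1.6 kcal/mol: the gap has shrunk by 11.6 kcal/mol. How does this pair stand among other pairs of its kind? Across the calculations, the step from enthalpy to free energy is the higher for the reaction from two molecules, as in 100 of 100 pairs of this kind. Where two molecules must meet, the saddle point has less freedom of motion than the separate molecules; the entropy lost, times the temperature, adds to the free-energy barrier.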